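Start with the drawing. `COC(=O)CC[C@@H:2]([CH2:9]C)[O:5][C:6](SC)=[S:1]>>COC(=O)CC/[CH:2]=[CH:9]\C.CS[C:6](=[O:5])[SH:1]` is the (methoxycarbonyl)methyl member: C2 carries the xanthate oxygen O5, its neighbour C9 carries H9 and a methyl group, and C6 carries the thione sulfur S1 and a methylthio group. The atoms S1, C6, O5, C2, C9 and H9 form a ring of six atoms at the transition state. H9-S1 forms, H9-C9 breaks and C2-O5 breaks. C9-C2 rises to a double bond, O5-C6 rises to a double bond and C6-S1 drops to a single bond, which leaves an alkene and `CSC(=O)S`.

The second member, `C[CH2:9][C@H:2](CC(F)F)[O:5][C:6](=[S:1])SC`, has the same xanthate and the same ethyl end. Only the chain on C2 differs. In both members C2 carries a methylene, and on that methylene sits the (methoxycarbonyl)methyl group in the one and the difluoromethyl group in the other. The change stands one methylene away from C2, on no reacting atom but on a neighbour of one.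

From the structures, C2 would be expected to take on some positive character as its bond to oxygen stretches. The forecaster reasoned that any group pulling electrons from C2 should destabilize the transition state. The difluoromethyl group should pull hard from close by, and the ester group should be damped by its extra methylene. The forecaster also thought that a contact from the difluoromethyl hydrogen to sulfur or oxygen would favour that reactant over its transition state. The forecaster expected the (methoxycarbonyl)methyl member to have the lower barrier, and it guessed a size for the margin.

What follows is electronic energy at ωB97M-V/def2-TZVP on geometries from B3LYP-D3(BJ)/def2-SVP in the gas phase, with each barrier counted from the reactant at its lowest located minimum, wherever nothing else is named. On the ranking of the two members, the blind forecast that the (methoxycarbonyl)methyl member would have the lower barrier holds: the barrier in electronic energy above the reactant at its lowest located minimum at ωB97M-V/def2-TZVP//B3LYP-D3(BJ)/def2-SVP in the gas phase for the difluoromethyl member, 42.8 kcal/mol, is higher than that for the (methoxycarbonyl)methyl member, 41.1 kcal/mol. The blind forecast of 1.5 kcal/mol for the gap by which the (methoxycarbonyl)methyl member would lie below the other, both barriers taken in electronic energy above the reactant at its lowest located minimum at ωB97M-V/def2-TZVP//B3LYP-D3(BJ)/def2-SVP in the gas phase, came out 0.2 kcal/mol too small, which counts as a hit. In the calculation, from one member to the other, the barrier in electronic energy above the reactant at its lowest located minimum at ωB97M-V/def2-TZVP//B3LYP-D3(BJ)/def2-SVP in the gas phase of the difluoromethyl member lies 1.7 kcal/mol above that of the (methoxycarbonyl)methyl member.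

Now the transition states, taken bond by bond. By bond order is meant the Wiberg bond order in the IAO basis, at B3LYP-D3(BJ)/def2-SVP. The changed chain hangs on C2. The bond to ask about next is C2-O5. Set against the sulfur end of the hydrogen transfer, at the transition state of the (methoxycarbonyl)methyl member, H9-S1 is less advanced than C2-O5, and at the transition state of the difluoromethyl member, H9-S1 is less advanced than C2-O5. Set against the carbon end of that transfer, at the transition state of the (methoxycarbonyl)methyl member, C2-O5 is further along than H9-C9, and C2-O5 is further along than H9-C9 at the transition state of the difluoromethyl member. Bond by bond, the two members are about the same in the mean share of their change in bond order that the three forming and breaking bonds have made, the share of its change in bond order that H9-S1 has made, the share of its change in bond order that H9-C9 has made, the share of its change in bond order that C2-O5 has made and the synchronicity, all at the transition state. As for the place on the path, the transition state is central in both members.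

For the finished step, the reaction energy in electronic energy between the separate, relaxed molecules of the two sides at ωB97M-V/def2-TZVP//B3LYP-D3(BJ)/def2-SVP in the gas phase for the (methoxycarbonyl)methyl member, 15.6 kcal/mol, and that for the difluoromethyl member, 15.1 kcal/mol, are about the same. One more pair of barriers remains: the barrier in electronic energy above the reactant at its lowest located minimum at B3LYP-D3(BJ)/def2-SVP in the gas phase for the (methoxycarbonyl)methyl member, 36.3 kcal/mol, and that for the difluoromethyl member, 36.9 kcal/mol, are about the same.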